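In the reaction `C[CH2:3]\[CH:2]=[CH:1]/[CH:6]=[CH:4]\C=C\C(F)(F)F>>C/[CH:3]=[CH:2]/[CH:1]=[CH:6]\[CH2:4]/C=C/C(F)(F)F`, C3 carries a methyl group and H3, and C4 carries an alkenyl arm capped by the trifluoromethyl group. Between them run C2, C1 and C6. What has to change? The bond H3-C4 forms and H3-C3 breaks, while C3-C2 rises to a double bond, C1-C6 rises to a double bond, C2-C1 drops to a single bond and C6-C4 drops to a single bond. The step drawn here, read from left to right, is a [1,5]-sigmatropic hydrogen shift.

How high should that climb be? The forecaster reasoned that the barrier should be high because the hydrogen must cross between carbons held apart and the chain must bend into an awkward shape. It expected the alkyl group on C3 and the conjugation beside C4 to give the transition state only slight help.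

And the balance of the two sides? The forecaster reasoned that the reactant should pay for its two cis double bonds. It expected the product to lose one conjugative link. The forecaster mistook the product's diene for a trans diene, though its C1-C6 double bond is cis, and judged that relief of the cis cost and stronger conjugation in that diene should return much of that loss. The step should then be close to even and slightly uphill.

Which number settles the height? What follows is electronic energy at ωB97M-V/def2-TZVP on geometries from B3LYP-D3(BJ)/def2-SVP in the gas phase wherever nothing else is named, with each barrier counted from the reactant at its lowest located minimum. The calculation finds a 40.9 kcal/mol barrier in electronic energy above the reactant at its lowest located minimum at ωB97M-V/def2-TZVP//B3LYP-D3(BJ)/def2-SVP in the gas phase. The blind forecast of 34.0 kcal/mol for the barrier in electronic energy above the reactant at its lowest located minimum at ωB97M-V/def2-TZVP//B3LYP-D3(BJ)/def2-SVP in the gas phase came out 6.9 kcal/mol too low.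

Is that bare figure the one to quote, or does each added term move it? Zero-point energy brings a 37.4 kcal/mol barrier in electronic energy with zero-point energy above the reactant at its lowest located minimum at ωB97M-V/def2-TZVP//B3LYP-D3(BJ)/def2-SVP in the gas phase. Thermal terms come next, with enthalpy showing a 36.8 kcal/mol barrier in enthalpy above the reactant at its lowest located minimum at ωB97M-V/def2-TZVP//B3LYP-D3(BJ)/def2-SVP in the gas phase. What does a rate need? The free energy of activation is the Gibbs energy of the transition state minus that of the reactant, the difference that enters the rate of a step. Its harmonic form yields a 39.1 kcal/mol barrier in free energy (harmonic, 1 atm) above the reactant at its lowest located minimum at ωB97M-V/def2-TZVP//B3LYP-D3(BJ)/def2-SVP in the gas phase. How much rests on the softest vibrations? Treating them differently gives a 38.3 kcal/mol barrier in free energy (low modes after Grimme, 1 atm) above the reactant at its lowest located minimum at ωB97M-V/def2-TZVP//B3LYP-D3(BJ)/def2-SVP in the gas phase. Does the standard state matter here? The harmonic form then comes to a 39.1 kcal/mol barrier in free energy (harmonic, 1 M) above the reactant at its lowest located minimum at ωB97M-V/def2-TZVP//B3LYP-D3(BJ)/def2-SVP in the gas phase, and the other form comes to a 38.3 kcal/mol barrier in free energy (low modes after Grimme, 1 M) above the reactant at its lowest located minimum at ωB97M-V/def2-TZVP//B3LYP-D3(BJ)/def2-SVP in the gas phase.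

Where does the step lead, and between which structures is that counted? The path ends with a -1.6 kcal/mol reaction energy in electronic energy between the minima at the two ends of the path at ωB97M-V/def2-TZVP//B3LYP-D3(BJ)/def2-SVP in the gas phase. The geometry method reports a 0.9 kcal/mol reaction energy in electronic energy between the minima at the two ends of the path at B3LYP-D3(BJ)/def2-SVP in the gas phase. A further comparison yields a 1.9 kcal/mol reaction energy in electronic energy between the separate, relaxed molecules of the two sides at ωB97M-V/def2-TZVP//B3LYP-D3(BJ)/def2-SVP in the gas phase. The blind forecast of 2.0 kcal/mol for the reaction energy in electronic energy between the separate, relaxed molecules of the two sides at ωB97M-V/def2-TZVP//B3LYP-D3(BJ)/def2-SVP in the gas phase came out 0.1 kcal/mol too high, which counts as a hit.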